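A: Start with `C[C:9]1(O)CC(O)[CH:6]1[OH:7]`. It is a ring of four carbons. C9 bears a methyl group and a hydroxyl group. Its ring neighbour C6 bears the hydroxyl group made of O7 and H7. The ring carbon on the other side of C6 carries a hydroxyl group as well, and a methylene closes the ring.

B: And the product?

A: `C[CH:9](O)CC(O)[CH:6]=[O:7]`, an open chain. C9-C6 breaks, O7-H7 breaks, C9-H7 forms, and C6-O7 rises to a double bond. C6 ends as an aldehyde carbon.

B: What shape do the reacting atoms take?

A: O7, C6, C9 and H7 form a ring of four atoms at the transition state.

B: What would one say from the structures alone?

A: A forecaster reasoned that all the changes share this one arrangement of four centres. It reasoned that the gas phase could stabilise no separated charges, so it expected a single pass over one transition state.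

B: And the height of the climb?

A: The forecaster thought that a hydrogen shift across four centres should be costly in itself. It expected the opening of the small ring to give some of that cost back. It also expected the methyl and hydroxyl groups on C9 to steady whatever character develops at that carbon as the carbon-carbon bond weakens.

B: Timing?

A: The forecaster judged the ring bond to be the weakest link. It expected C9-C6 to stretch before H7 had moved toward C9, with the hydrogen transfer finishing afterwards. The forecaster reasoned that one bond would be advanced and the other only starting, so the transition state should be central.

B: Then the conventions, please.

A: For the energies, the level is B3LYP-D3(BJ)/def2-SVP in the gas phase and the energies are given in electronic energy, unless something else is named; a barrier is counted from the minimum at the reactant end of the path. For the bonds, by bond order is meant the Wiberg bond order in the IAO basis.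

B: Where do the atoms stand close to the top?

A: Look at H7 between O7 and C9, and at the ring bond: at 25% of the stretch of the path in which the bonds change the electronic energy at B3LYP-D3(BJ)/def2-SVP in the gas phase is 73.7 kcal/mol above the minimum at the reactant end of the path, with C9-H7 at 1.68 Å (bond order 0.11), O7-H7 at 1.28 Å (0.31), C9-C6 at 1.98 Å (0.48).

B: And the top itself?

A: On the path, the transition state lies at 27% of the stretch of the path in which the bonds change. The calculation finds a barrier of 74.1 kcal/mol in electronic energy above the minimum at the reactant end of the path at B3LYP-D3(BJ)/def2-SVP in the gas phase. A single point on the same geometry yields a barrier of 77.8 kcal/mol in electronic energy above the minimum at the reactant end of the path at ωB97M-V/def2-TZVP//B3LYP-D3(BJ)/def2-SVP in the gas phase.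

B: How does the estimate of the height compare?

A: The blind forecast of 58.0 kcal/mol for the barrier in electronic energy above the minimum at the reactant end of the path at B3LYP-D3(BJ)/def2-SVP in the gas phase was 16.1 kcal/mol too low.

B: How is H7 placed at the saddle point?

A: At the transition state, O7-H7 is further along than C9-H7, and at the transition state, C9-H7 is less advanced than C9-C6.

B: Does that fix a sequence along the whole path?

A: As to the sequence, the blind forecast that C9-C6 would change before C9-H7 along the path has the numbers leaning in its favour: they put C9-C6 ahead, though not by enough on every measure for a firm call.

B: The position of the saddle point?

A: On that question the forecast that the transition state would be central holds: judged by how far the bond changes have come, the transition state is central.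

B: Now the product end. What is there to look at?

A: The new bond of H7 to C9 and the gap between the former ring neighbours: at 98% of the stretch of the path in which the bonds change the electronic energy at B3LYP-D3(BJ)/def2-SVP in the gas phase is 13.6 kcal/mol above the minimum at the reactant end of the path, with C9-H7 at 1.09 Å (bond order 0.82), O7-H7 at 2.09 Å (0.00), C9-C6 at 2.39 Å (0.04).

B: Any stop on the way down?

A: The blind forecast that the path would run in one stage holds: the path runs in one stage.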